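`C[N+:9](=[CH2:1])[CH-:3][C:6](F)=[C:7](C)[CH3:4]`

I start with the bonds. H4-C1 has to form and H4-C4 has to break, and the reaction is `C[N+:9](=[CH2:1])[CH-:3][C:6](F)=[C:7](C)[CH3:4]>>C[N:9]([CH3:1])/[CH:3]=[C:6](/F)[C:7](C)=[CH2:4]`. The step drawn here, read from left to right, is a [1,6] shift of hydrogen from a methyl group, cis to the dipole on the far carbon of the vinyl group, to the methylene end of a vinyl azomethine ylide, giving an N-methyl-1-aminodiene.

Now I read the left side. N9 carries the positive charge and C3 the negative one. N9 has a methyl group, and C1 is the methylene end on N9. C3 is a carbon with one hydrogen, attached to N9 and joined to C6. C6 carries the fluorine and is double-bonded to C7. C7 carries two methyl groups, and C4 is the carbon of one of them. H4 is one of the three hydrogens on C4. Counting along the chain from C4, I meet C7, C6, C3, N9 and C1. So H4 has to travel from C4 to C1, the far end of that chain.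

Now the right side. C1 has become a methyl group on N9, and the formal charges are gone. N9-C1 drops to a single bond. C6-C3 rises to a double bond. C7-C6 drops to a single bond. C4-C7 rises to a double bond. The fluorine stays on C6. C7 keeps its second methyl group, and N9 keeps its methyl group. C4 goes from three hydrogens to two, and C1 goes from two hydrogens to three.

That settles the drawing. I need numbers for the rest, and I fix their terms now. Here the level is B3LYP-D3(BJ)/def2-SVP in the gas phase, energies are told in electronic energy and a barrier is measured from the minimum at the reactant end of the path, save where something else is named. The bond orders are of Wiberg's kind, in the IAO basis and the charges are IAO charges. The path has a single stage.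

I take H4 between its two carbons, C4 and C1. 23% into the stretch of the path in which the bonds change, the electronic energy at B3LYP-D3(BJ)/def2-SVP in the gas phase stands at 1.7 kcal/mol above the minimum at the reactant end of the path; H4-C1 is 1.98 Å long (bond order 0.09), H4-C4 is 1.13 Å long (0.86).

Where does the transition state lie? The transition state comes at 58% of the stretch of the path in which the bonds change.

How high is it? The climb comes to a 5.5 kcal/mol barrier at B3LYP-D3(BJ)/def2-SVP in the gas phase, in electronic energy, above the minimum at the reactant end of the path. Right beside it stands a 9.8 kcal/mol barrier at ωB97M-V/def2-TZVP//B3LYP-D3(BJ)/def2-SVP in the gas phase, in electronic energy, above the minimum at the reactant end of the path.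

How far have the two changing bonds to H4 gone at that saddle point? At the transition state the two forming and breaking bonds stand, on average, at 40% of their change in bond order; under 40% counts as early and over 60% as late, so it is central; the per cent of the stretch measures something else, the place on the way.

I go on with H4, C1 and C4. 74% into the stretch of the path in which the bonds change, the electronic energy at B3LYP-D3(BJ)/def2-SVP in the gas phase stands at 3.0 kcal/mol below the minimum at the reactant end of the path; H4-C1 is 1.17 Å long (bond order 0.75), H4-C4 is 1.63 Å long (0.19). From the point at 74% of that stretch the energy has 15.5 kcal/mol yet to fall to the minimum at the product end of the path. For the step I note a -18.5 kcal/mol reaction energy at B3LYP-D3(BJ)/def2-SVP in the gas phase, in electronic energy, between the minima at the two ends of the path.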